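`COC(=O)c1ccc(S[C:9]([O:7][CH2:6][CH:4]=[CH2:5])=[S:3])cc1>>COC(=O)c1ccc(S[C:9](=[O:7])[S:3][CH2:5][CH:4]=[CH2:6])cc1`

`Brc1ccc(S[C:9]([O:7][CH2:6][CH:4]=[CH2:5])=[S:3])cc1>>Brc1ccc(S[C:9](=[O:7])[S:3][CH2:5][CH:4]=[CH2:6])cc1`

As drawn, from left to right, either reaction is a [3,3] rearrangement of an O-allylic thiono compound to the S-allylic thiolo compound, drawn as one step.

The single change between the two structures lies in the para substituent of the aryl ring: the 4-(methoxycarbonyl)phenyl member carries a methyl ester group there, and the 4-bromophenyl member carries a bromine atom. Each reactant holds an allyl group on oxygen. C9 bears a double bond to S3, a single bond to O7 and a single bond to the sulfur that carries the aryl ring. O7 is joined to the methylene carbon C6, C6 to the methine carbon C4, and C4 by a double bond to the terminal methylene carbon C5. The chain S3, C9, O7, C6, C4, C5 thus runs through six atoms, and its two ends are the atoms that become bonded.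

Both reactions make the same changes. S3-C5 forms and O7-C6 breaks. C9-O7 rises to a double bond, and S3-C9 drops to a single bond. C6-C4 rises to a double bond, and C4-C5 drops to a single bond.

The changed group stands outside this chain. The aryl ring hangs on C9 through its sulfur, and the substituent sits on the ring carbon para to that sulfur, so it is on no atom that gains or loses a bond and next to none. In each product C9 is a carbonyl carbon flanked by two sulfur atoms, and the allyl group hangs on S3 through C5, with C6 as its terminal methylene carbon.

The level and the medium stay the same throughout: B3LYP-D3(BJ)/def2-SVP, in the gas phase; both members' barriers are counted from the reactant at its lowest located minimum; both kinds of energy rest on the geometries computed at B3LYP-D3(BJ)/def2-SVP, and the harmonic frequencies are computed there too; no lower barrier is named where the two lie within 1.0 kcal/mol; the free energies are for 298.15 K, each molecule taken as an ideal gas at 1 atm.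

For the 4-(methoxycarbonyl)phenyl member the barrier in electronic energy is 24.9 kcal/mol, for the 4-bromophenyl member it is 26.4 kcal/mol: the two lie 1.5 kcal/mol apart, and the 4-(methoxycarbonyl)phenyl member has the lower barrier.

The 4-(methoxycarbonyl)phenyl member's barrier stands at 24.4 kcal/mol and the 4-bromophenyl member's at 25.5 kcal/mol in free energy: the 4-(methoxycarbonyl)phenyl member has the lower one, by 1.1 kcal/mol.

The 4-(methoxycarbonyl)phenyl member's barrier moves by -0.5 kcal/mol from electronic energy to free energy, the 4-bromophenyl member's by -0.9 kcal/mol: the gap (the 4-bromophenyl member's barrier less the 4-(methoxycarbonyl)phenyl member's) goes from +1.5 kcal/mol to +1.1 kcal/mol and so moves by 0.4 kcal/mol.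

For the 143 pairs counted in this class, which 121 reactions make up, the sizes of the moves have these medians: 0.8 kcal/mol for a barrier, 0.5 kcal/mol for a gap; for eight of ten gaps the move is 1.1 kcal/mol or less; of the 79 pairs whose gap is called in electronic energy, the order is kept in free energy by 61, turned round by none and too close to call for 18; this pair is among those counted.

When a further pair of the class is taken up, the gap in free energy is usually found within 1.1 kcal/mol of the gap in electronic energy; the barriers themselves move somewhat further: 0.8 kcal/mol in the median against 0.5 kcal/mol, less than twice as far; the 1.1 kcal/mol comes from the spread of the gaps' moves and holds nothing of the error of the harmonic treatment.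

Here the gap moves by 0.4 kcal/mol and so lies within the 1.1 kcal/mol that eight of ten keep; the 4-(methoxycarbonyl)phenyl member has the lower barrier in electronic energy and in free energy alike: the order holds.

How often such an estimate holds was counted on some computed cases of the class; for further cases it may hold less often.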